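A: Start with the ethyl member as drawn: `CC[CH:4]([C-:3]=[NH2+:2])[OH:1]>>CC/[CH:4]=[C:3](/[OH:1])[NH2:2]`. C4 carries the hydroxyl oxygen O1 and the ethyl group, and it is bonded to C3. C3 bears the formal minus charge, and N2, next to it, bears the formal plus.

B: And the other member?

A: The same skeleton with a cyano group in place of the ethyl group: `N#CC(O)[C-]=[NH2+]` goes to `N#C/C=C(\N)O`.

B: What has to happen at the reacting atoms?

A: O1 moves across from C4 to its neighbour. C3-O1 forms and C4-O1 breaks. In the same step C3-N2 drops to a single bond and C3-C4 rises to a double bond. Three of the four labelled atoms form a ring at the transition state.

B: The varied group stands right on C4, an atom that loses a bond. What would one expect from that?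

A: The forecaster reasoned that negative charge would grow on C4 as O1 left. It thought a cyano group would spread that charge into its own pi system and would stabilise the bridged transition state. The forecaster argued that an ethyl group would do the opposite and would concentrate the charge on C4. The forecaster expected the cyano member to have the lower barrier, and it guessed a definite gap between the two.

B: Now the energies.

A: Energies are given in electronic energy at ωB97M-V/def2-TZVP//B3LYP-D3(BJ)/def2-SVP in the gas phase, unless something else is named, and a barrier is counted from the minimum at the reactant end of the path. On the direction of the effect, the blind forecast that the cyano member would have the lower barrier does not hold: the barrier in electronic energy above the minimum at the reactant end of the path at ωB97M-V/def2-TZVP//B3LYP-D3(BJ)/def2-SVP in the gas phase for the cyano member, 57.2 kcal/mol, is higher than that for the ethyl member, 51.7 kcal/mol.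

B: And the size of the gap?

A: The blind forecast of 8.0 kcal/mol for the gap by which the cyano member would lie below the other, both barriers taken in electronic energy above the minimum at the reactant end of the path at ωB97M-V/def2-TZVP//B3LYP-D3(BJ)/def2-SVP in the gas phase, came out 13.5 kcal/mol too large.

B: Stated from one member to the other?

A: The calculation has it that the barrier in electronic energy above the minimum at the reactant end of the path at ωB97M-V/def2-TZVP//B3LYP-D3(BJ)/def2-SVP in the gas phase of the ethyl member lies 5.5 kcal/mol below that of the cyano member.

B: Now the transition states. Both groups stand on C4. What about C4-O1?

A: By bond order is meant the Wiberg bond order in the IAO basis, at B3LYP-D3(BJ)/def2-SVP. With that settled, the two members are about the same in the C4-O1 distance and the share of its change in bond order that C4-O1 has made, all at the transition state.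

B: Where does each transition state sit on the path?

A: The transition state is central in both members.

B: And C3-O1, the bond that forms?

A: In the optimised structures, C3-O1 at the transition state of the ethyl member, 1.79 Å, is shorter than that bond at the transition state of the cyano member, 1.86 Å.

B: How far has it come in bond order?

A: The share of its change in bond order that C3-O1 has made at the transition state of the cyano member, 43%, is smaller than that at the transition state of the ethyl member, 51%.

B: Within each member, set the two carbon-oxygen distances side by side.

A: C3-O1 at the transition state of the ethyl member, 1.79 Å, is shorter than C4-O1, 1.91 Å. C3-O1 at the transition state of the cyano member, 1.86 Å, is shorter than C4-O1, 1.91 Å.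

B: Where does each path end?

A: The reaction energy in electronic energy between the minima at the two ends of the path at ωB97M-V/def2-TZVP//B3LYP-D3(BJ)/def2-SVP in the gas phase for the cyano member, -45.9 kcal/mol, is lower than that for the ethyl member, -34.8 kcal/mol.

B: Does the C3-O1 distance at the transition state go along with the barrier here?

A: In this pair the lower barrier in electronic energy above the minimum at the reactant end of the path at ωB97M-V/def2-TZVP//B3LYP-D3(BJ)/def2-SVP in the gas phase goes with the shorter C3-O1 distance at the transition state.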